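The bonds to be broken and made can be named by atom label from the reaction as drawn: `CC(C)[C:4]1=[C:6](c2ccccc2)[O:9][C:7](=[O:3])[C:2]1=[O:8]>>CC(C)[C:4]([C:6](c1ccccc1)=[O:9])=[C:2]=[O:8].[C-:7]#[O+:3]`. The step drawn here, read from left to right, is a loss of carbon monoxide from a furan-2,3-dione to an alpha-oxoketene.

Two bonds break, O9-C7 and C7-C2, and both of them end at C7. No new bond between separate atoms forms as drawn; every other change is a change of order between atoms that are already bonded. The reactant, `CC(C)[C:4]1=[C:6](c2ccccc2)[O:9][C:7](=[O:3])[C:2]1=[O:8]`, holds one five-membered ring, built from C2, C4, C6, O9 and C7. C7 stands between the ring oxygen O9 and C2, and it carries O3 as a carbonyl oxygen. C2 is a second carbonyl carbon, with O8 on it, so the ring has two adjacent carbonyl groups. C4 and C6 share the ring's carbon-carbon double bond. C4 bears an isopropyl group. C6 bears a phenyl group and is also bonded to O9. Those two groups stay on C4 and C6 from left to right, and no bond inside them changes.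

Breaking O9-C7 and C7-C2 cuts C7 and O3 out of the ring as one unit, and that unit is carbon monoxide, `[C-:7]#[O+:3]`. C7-O3 rises to a triple bond, with a formal negative charge drawn on C7 and a formal positive charge on O3. In the remaining chain, O9-C6 rises to a double bond, C4-C6 drops to a single bond and C2-C4 rises to a double bond. The open product, `CC(C)[C:4](=[C:2]=[O:8])[C:6](=[O:9])c1ccccc1`, has no ring apart from its phenyl group. New in it are a ketone at C6 and a ketene unit running through C4, C2 and O8.

In this class one molecule passes through the saddle point; level, geometries and harmonic frequencies: B3LYP-D3(BJ)/def2-SVP, gas phase; both barriers count from the reactant at its lowest located minimum. Added here is the change in zero-point energy, the energy that a molecule's vibrations keep even at absolute zero. A correction of -3.0 kcal/mol leads from 34.5 kcal/mol in electronic energy to 31.5 kcal/mol with zero-point energy. Over 313 counted reactions of the class: a median of -2.8 kcal/mol, -3.0 kcal/mol to -2.5 kcal/mol for four in five. For a further reaction of the class: its electronic barrier less 2.8 kcal/mol, margin 0.3 kcal/mol: enough in at least four of five counted reactions. 34.5 kcal/mol less 2.8 kcal/mol leaves 31.7 kcal/mol; computed: 31.5 kcal/mol; the gap, 0.2 kcal/mol, lies inside the margin.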